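The reaction as drawn is `c1(cccc(Cl)c1)C[N:6]1CN(CC1)Cc1cc(ccc1)Cl.C=C[CH2:5][Br:9]>>C=C[CH2:5][N@@+:6]1(Cc2cccc(Cl)c2)CCN(Cc2cccc(Cl)c2)C1.[Br-:9]`. N6 is a ring nitrogen of the substrate, and three carbons are bonded to it: two ring methylene carbons and the methylene carbon of a chlorobenzyl group. One of those ring methylene carbons also bears the second ring nitrogen, which carries a chlorobenzyl group of its own. The ring of the substrate has five atoms. C5 of the allyl bromide is a methylene carbon bonded to Br9 and to a vinyl group. The drawing shows a displacement of halide from an alkyl halide by a tertiary amine. Between reactants and products, N6-C5 forms and C5-Br9 breaks, in the same step. In the product N6 bears a formal positive charge and four bonds to carbon, and Br9 is a bromide anion. These drawings leave several questions open. How long are the two bonds at the saddle point, and how far has each changed there? Which molecule gives up charge? How high does the barrier lie? For comparison, the calculation returns C5-Br9 of length 1.96 Å in the path's first minimum and N6-C5 at 1.52 Å at the product end. The two bonds then measure 1.96 Å for N6-C5 and 2.58 Å for C5-Br9 at the transition state. Throughout, the charges and the Wiberg bond orders stem from GFN2-xTB. The calculation assigns N6-C5 with a bond order of 0.37 in the transition structure and C5-Br9 with a bond order of 0.43. On the question of charge, the substrate has given up charge at the transition state, and the allyl bromide has taken up charge at the saddle point. The energy remains. The origin of energies and coordinates is the neural network potential OrbMol v2. For this step, barriers count from the separated molecules, in gas-phase electronic energy, unless said otherwise. The computed height is a 21.4 kcal/mol barrier. One initial conformer stands behind the barrier. The potential approximates ωB97M-V/def2-TZVPD.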